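Which groups sit on or next to the reacting atoms of `C/[N:4]=[N+:5](\C)[N-:8]c1ccc(F)cc1.Cl[C:6]#[CH:3]>>C[N:4]1[N:5](C)[N:8](c2ccc(F)cc2)[C:6](Cl)=[CH:3]1`? As drawn, from left to right, this step is a 1,3-dipolar cycloaddition of an azimine to an alkyne.

What does the azimine carry along its chain of three nitrogens? N4 bears a methyl group and is drawn with a double bond to N5. N5, the middle nitrogen, bears a second methyl group and the formal positive charge. N8 bears the formal negative charge and a phenyl ring with fluorine in the para position. None of the three nitrogens bears hydrogen.

What does the alkyne offer? It is a terminal alkyne with chlorine at its other end. C6 bears the chlorine, C3 bears the hydrogen, and the triple bond C3-C6 joins them.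

Which atoms of the two molecules become bonded? Two bonds form, and each links one end of the chain to one alkyne carbon. N4-C3 joins the methyl-bearing end nitrogen to the hydrogen-bearing carbon. N8-C6 joins the aryl-bearing end nitrogen to the chlorine-bearing carbon. N5 takes part in neither new bond.

What becomes of the bonds already present? N4-N5 drops to a single bond. C3-C6 drops to a double bond. N5-N8 is drawn as a single bond on both sides of the arrow.

What is new in the product? It is a neutral five-membered ring of three nitrogens and two carbons, and the formal charges of the azimine are gone. Each ring atom bears the group it brought: methyl on N4 and N5, the aryl ring on N8, chlorine on C6, hydrogen on C3.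

Barriers from the separated molecules, in electronic energy, in the gas phase, on geometries optimised at B3LYP-D3(BJ)/def2-SVP. This step's barrier is 11.9 kcal/mol at B3LYP-D3(BJ)/def2-SVP and 15.7 kcal/mol at B3LYP-D3(BJ)/def2-TZVP: it moves by +3.8 kcal/mol. That move has a median of +5.2 kcal/mol in its class (255 steps computed alike) and runs from +3.7 kcal/mol to +6.3 kcal/mol in eight of ten: this step lies inside that span. A next step of this class computed alike: its barrier at B3LYP-D3(BJ)/def2-SVP plus the class's median, give or take 1.5 kcal/mol, is what to expect at B3LYP-D3(BJ)/def2-TZVP: it held in eight of ten or more of these steps. Tried on this step: 17.1 kcal/mol expected, 15.7 kcal/mol found at B3LYP-D3(BJ)/def2-TZVP: off by 1.4 kcal/mol, inside the allowance.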